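`O=[CH:9][NH:6]C[CH:8]=O`

Look at the ring of four atoms in which the bonds change at the saddle point: N6, C8, H8 and C9. You find them all in one molecule, `O=[CH:9][NH:6]C[CH:8]=O`. N6 carries the formyl carbon C9 on one side and a methylene group on the other, and that methylene group carries the aldehyde carbon C8 with its hydrogen H8.

What has to happen? Read the products: `O=[C:8]1C[NH:6]1` and `O=[CH2:9]`. N6-C8 forms, and a ring of three atoms closes in the product: N6, the methylene carbon and C8. N6-C9 breaks, so the formyl group leaves the nitrogen. C8-H8 breaks and C9-H8 forms, and the departing fragment takes that hydrogen with it as formaldehyde. That makes two bonds formed and two bonds broken in the same step.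

Where do the structures come from? The saddle point and the minima on both sides of it were optimised at B3LYP-D3(BJ)/def2-SVP, and every other level you meet below is a single point on those structures. Before any energy, fix the convention: what follows is electronic energy at B3LYP-D3(BJ)/def2-SVP in the gas phase wherever nothing else is named, with each barrier counted from the minimum at the reactant end of the path.

Now the questions. How high is the barrier at the level of the geometries? What do the other three levels make of the same structures? By how much does the number move from one level to another?

For the climb at the geometries' own level, the calculation gives a barrier in electronic energy above the minimum at the reactant end of the path at B3LYP-D3(BJ)/def2-SVP in the gas phase that comes to 89.8 kcal/mol. With the dispersion term left out, it gives a barrier in electronic energy above the minimum at the reactant end of the path at B3LYP/def2-SVP//B3LYP-D3(BJ)/def2-SVP in the gas phase that comes to 90.4 kcal/mol. Next in line, the calculation gives a barrier in electronic energy above the minimum at the reactant end of the path at M06-2X/def2-TZVP//B3LYP-D3(BJ)/def2-SVP in the gas phase that comes to 91.7 kcal/mol. The fourth level yields a barrier in electronic energy above the minimum at the reactant end of the path at ωB97M-V/def2-TZVP//B3LYP-D3(BJ)/def2-SVP in the gas phase that comes to 92.4 kcal/mol.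

And the energy of the step from end to end? The calculation gives a reaction energy of 53.4 kcal/mol in electronic energy between the minima at the two ends of the path at B3LYP-D3(BJ)/def2-SVP in the gas phase. The other levels give, in the same order, a reaction energy of 52.7 kcal/mol in electronic energy between the minima at the two ends of the path at B3LYP/def2-SVP//B3LYP-D3(BJ)/def2-SVP in the gas phase, a reaction energy of 50.0 kcal/mol in electronic energy between the minima at the two ends of the path at M06-2X/def2-TZVP//B3LYP-D3(BJ)/def2-SVP in the gas phase and a reaction energy of 51.2 kcal/mol in electronic energy between the minima at the two ends of the path at ωB97M-V/def2-TZVP//B3LYP-D3(BJ)/def2-SVP in the gas phase.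

Now the shifts of the barrier, in the same order of levels. As for dispersion, at B3LYP-D3(BJ)/def2-SVP, in electronic energy, the D3(BJ) dispersion term moves the barrier, counted from the minimum at the reactant end of the path, by 0.6 kcal/mol, which counts as about the same. Then, going from B3LYP-D3(BJ)/def2-SVP to M06-2X/def2-TZVP//B3LYP-D3(BJ)/def2-SVP, in electronic energy in the gas phase, raises the barrier, counted from the minimum at the reactant end of the path, by 1.9 kcal/mol. Finally, going from B3LYP-D3(BJ)/def2-SVP to ωB97M-V/def2-TZVP//B3LYP-D3(BJ)/def2-SVP, in electronic energy in the gas phase, raises the barrier, counted from the minimum at the reactant end of the path, by 2.7 kcal/mol.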